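What exactly changes in this molecule, and what margin belongs on a further step of its class?

Look at the groups around the reacting atoms in `C[N:5]([C:3](OCC#N)=[O:9])[Si:2](C)(C)C>>C/[N:5]=[C:3](\OCC#N)[O:9][Si:2](C)(C)C`. N5 bears a methyl group, the silicon Si2 and the carbonyl carbon C3. Si2 carries three methyl groups beside N5, which makes it a trimethylsilyl group. C3 is double-bonded to O9 and single-bonded to a second oxygen, and that oxygen carries a cyanomethyl group, a methylene carbon joined to a cyano group.

As drawn, from left to right, this step is a 1,3-shift of a silyl group from nitrogen to oxygen.

The molecule on the left is a silylated carbamate. The molecule on the right is an isomer of it. There, N5 has two neighbours, its methyl carbon and C3, and C3 has three: N5, O9 and the oxygen of the cyanomethyl group. O9 links C3 to Si2. The new bond is Si2-O9, and Si2-N5 breaks. N5-C3 rises to a double bond, and C3-O9 drops to a single bond.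

The geometries come from B3LYP-D3(BJ)/def2-SVP and stay the same at both levels; the comparison is of electronic energies in the gas phase; reaction energies are differences between the reactant and the product, each at its lowest located minimum. For this step the calculation gives a reaction energy of 10.8 kcal/mol at B3LYP-D3(BJ)/def2-SVP and of 9.4 kcal/mol at B3LYP-D3(BJ)/def2-TZVP: the reaction energy shifts by -1.4 kcal/mol. Over 198 counted steps of this class, the median shift is -1.7 kcal/mol and eight of ten fall between -2.3 kcal/mol and -1.5 kcal/mol; this step is among those counted and lies over that span. On a further step of the class, take 1.7 kcal/mol off the value at B3LYP-D3(BJ)/def2-SVP, and the result estimates that step's reaction energy at B3LYP-D3(BJ)/def2-TZVP, with a margin of 0.6 kcal/mol, as far as that span reaches from the median; such a margin covers the move from one level to the other and says nothing of the error left at the second. For this step the rule yields 10.8 kcal/mol less 1.7 kcal/mol, that is 9.1 kcal/mol; the calculation at B3LYP-D3(BJ)/def2-TZVP has 9.4 kcal/mol, 0.3 kcal/mol away, inside the margin; a step beyond the span's end nearer the median can still lie inside the margin, which is the span's longer side.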